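The forecaster had before it the reactant `C=[CH:7]/[C:4](C)=C(/N)[N:3]=C`, the product `C=[CH:7][N+:3](=C)/C(N)=[C-:4]/C`, and the list of bonds that change. It had no geometry, no energy and no charge from any calculation. As drawn, the vinyl carbon C7 is bonded to C4 in the reactant and to N3 in the product. C4-C7 breaks and C7-N3 forms. In the product N3 carries a formal positive charge and C4 a formal negative one, while the reactant is drawn without formal charges. Written with labels, the step is `C=[N:3]/C(N)=[C:4](/C)[CH:7]=C>>C=[N+:3](/C(N)=[C-:4]/C)[CH:7]=C`.

How high should the climb be? The forecaster reasoned that turning a neutral molecule into a charge-separated one would cost a great deal of energy with no surroundings to ease it. It thought that the amino group and the methyl group might help somewhat, but that they could not remove this cost. The forecaster concluded that the barrier should be large.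

Where on the path should the saddle point lie? The forecaster argued that the product should stand well above the reactant, so the transition state should look like the product. A late saddle point was what it expected.

What lengths should the two bonds have there? The forecaster pictured C7 bridging the two ends of the framework in a tight arrangement. It expected the breaking bond to be stretched a good way, and it expected the forming bond to stand at a somewhat shorter distance than the breaking one.

Now to the optimised structures, beginning with the bond that forms. In the calculation the saddle point has a C7-N3 distance of 1.53 Å at the transition state, and the same bond ends as a C7-N3 distance of 1.44 Å at the product end of the path. On this length, the blind forecast of 1.95 Å for C7-N3 at the transition state is 0.42 Å longer than the calculated value.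

The bond that breaks comes next. It starts out as a C4-C7 distance of 1.46 Å at the reactant end of the path, and the saddle point shows a C4-C7 distance of 1.97 Å at the transition state. The forecast of 2.10 Å for C4-C7 is 0.13 Å longer than the calculated value and counts as a hit.

What moves at the saddle point? The optimised structure has a single imaginary frequency of 346i cm-1. Within that mode, C4-C7 makes up 91% of the stretching of the two forming and breaking bonds in the imaginary mode, and C7-N3 makes up 9% of the stretching of the two forming and breaking bonds in the imaginary mode.

How do the charges on the three reacting atoms look? A word on definitions is needed here: bond orders are Wiberg bond orders in the IAO basis and charges are IAO charges, at B3LYP-D3(BJ)/def2-SVP. The nitrogen carries -0.24 e on N3 at the reactant end of the path and 0.02 e on N3 at the transition state. For the migrating carbon the values are -0.13 e on C7 at the reactant end of the path and 0.00 e on C7 at the transition state. The carbon that is left carries -0.05 e on C4 at the reactant end of the path and -0.14 e on C4 at the transition state.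

How far have the two bonds come? The bond orders show C7-N3 with a bond order of 0.82 and C4-C7 with a bond order of 0.50. Counted as progress, C7-N3 has made 82% of its change in bond order, and C4-C7 has made 59% of its change in bond order. Over both bonds, the two forming and breaking bonds have made 70% of their change in bond order on average, with a synchronicity of 0.84 at the transition state. As for the course of the path, the path has a single stage. Concerning the place of the saddle point along it: the blind forecast that the transition state would be late holds: the saddle point is late.

What remains is the energy. The convention is this: what follows is electronic energy at ωB97M-V/def2-TZVP on geometries from B3LYP-D3(BJ)/def2-SVP in the gas phase wherever nothing else is named, with each barrier counted from the minimum at the reactant end of the path. Between its two ends the step has a 69.9 kcal/mol reaction energy in electronic energy between the minima at the two ends of the path at ωB97M-V/def2-TZVP//B3LYP-D3(BJ)/def2-SVP in the gas phase. The computed climb to the saddle point is a barrier in electronic energy above the minimum at the reactant end of the path at ωB97M-V/def2-TZVP//B3LYP-D3(BJ)/def2-SVP in the gas phase that comes to 81.2 kcal/mol. Against that number, the blind forecast of 50.0 kcal/mol for the barrier in electronic energy above the minimum at the reactant end of the path at ωB97M-V/def2-TZVP//B3LYP-D3(BJ)/def2-SVP in the gas phase lies 31.2 kcal/mol under the calculated value.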